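In `Brc1cccc[c:8]1[N+:1]#[C-:4]>>Brc1cccc[c:8]1[C:4]#[N:1]`, C8-C4 has to form and C8-N1 has to break. As drawn, from left to right, this step is a rearrangement of an isocyanide to a nitrile.

What do you have on the left? You have a benzene ring with a bromine on one carbon and an isocyanide group on the neighbouring carbon, C8. N1 is the atom bound to C8 and carries a formal plus charge. C4 is the end atom, triple-bonded to N1, and carries a formal minus charge. And on the right? You have a nitrile: C8 now bears C4, N1 is the end atom, and neither of the two carries a formal charge. What surrounds C8, then? One of its ring neighbours is the carbon bearing the bromine, and the other bears a hydrogen. C8 itself has no hydrogen. And C4? On the left, N1 is its only partner.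

Only the level of the energy changes: the geometries are those of B3LYP-D3(BJ)/def2-SVP; the energies are electronic, in the gas phase; a reaction energy is the difference between the reactant and the product, each at its lowest located minimum. For this step the calculation gives a reaction energy of -19.2 kcal/mol at B3LYP-D3(BJ)/def2-SVP and of -20.8 kcal/mol at B3LYP-D3(BJ)/def2-TZVP: the reaction energy shifts by -1.6 kcal/mol. In this class, with 192 steps counted, shifts run from -1.7 kcal/mol to -1.3 kcal/mol in eight cases of ten, with a median of -1.6 kcal/mol; this step is among those counted and lies inside that span. Given a further step of the class, take 1.6 kcal/mol off its reaction energy at B3LYP-D3(BJ)/def2-SVP to estimate the one at B3LYP-D3(BJ)/def2-TZVP, allowing 0.3 kcal/mol, that span's farthest reach from its median; that margin is on the change of level alone. On this step -19.2 kcal/mol less 1.6 kcal/mol gives -20.8 kcal/mol, which is the value computed at B3LYP-D3(BJ)/def2-TZVP to the tenth.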